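A forecaster working from the structures alone could see the reactants, the product and the bonds that change, and could see no number of the calculation. The step as drawn is `c1ccc([C:5]#[N+:9][S-:7])cc1.Brc1ccc([C:3]#[CH:2])cc1>>Brc1ccc(-[c:3]2[s:7][n:9][c:5](-c3ccccc3)[cH:2]2)cc1`. The step drawn here, read from left to right, is a 1,3-dipolar cycloaddition of a nitrile sulfide to an alkyne. Partner A is `[S-:7][N+:9]#[C:5]c1ccccc1`, which bears C5, S7 and N9, and partner B is `[CH:2]#[C:3]c1ccc(Br)cc1`, which bears C2 and C3. The product is a five-membered ring with a phenyl group and a bromophenyl group on it. In that ring C5 bears the phenyl group, C3 bears the bromophenyl group and C2 carries a hydrogen. Two bonds form, C5-C2 and S7-C3.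

The forecaster reasoned that a nitrile sulfide would be a high-energy and weakly bound dipole. It judged the barrier above the separated molecules from that reactivity. The forecaster thought the phenyl group on C5 would raise the barrier slightly, but it judged the reactivity of the sulfide to count for more. On the geometry of the saddle point, the forecaster reasoned that sulfur would make a long bond to carbon even when that bond was complete. It expected the internal carbon C3 to be harder to reach than the terminal carbon C2. The forecaster also expected the electrophilic carbon C5 to interact well with the pi density of the alkyne at C2. It concluded that S7-C3 would be the longer of the two forming bonds at the transition state. The forecaster reasoned that the reaction would release a great deal of energy. It expected both forming bonds to remain well beyond their product values at the transition state. It concluded that the transition state would lie early on the path.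

For the energies that come next, the level is ωB97M-V/def2-TZVP//B3LYP-D3(BJ)/def2-SVP in the gas phase, the energies are given in electronic energy and a barrier is counted from the separated molecules, unless something else is named. The step as a whole comes out with a -86.0 kcal/mol reaction energy at ωB97M-V/def2-TZVP//B3LYP-D3(BJ)/def2-SVP in the gas phase, in electronic energy, between the separate, relaxed molecules of the two sides. The path has a single stage. A first figure for the climb is a barrier of 6.6 kcal/mol at B3LYP-D3(BJ)/def2-SVP in the gas phase, in electronic energy, above the separated molecules. The second figure is a barrier of 11.6 kcal/mol at ωB97M-V/def2-TZVP//B3LYP-D3(BJ)/def2-SVP in the gas phase, in electronic energy, above the separated molecules; the blind forecast of 10.0 kcal/mol for the barrier in electronic energy above the separated molecules at ωB97M-V/def2-TZVP//B3LYP-D3(BJ)/def2-SVP in the gas phase turned out 1.6 kcal/mol too low, which counts as a hit. The cost of deforming the two molecules is the next question, and the electronic distortion energy of partner B at B3LYP-D3(BJ)/def2-SVP in the gas phase, 6.6 kcal/mol, is smaller than that of partner A, 12.3 kcal/mol. Against this stands an electronic interaction energy of -12.2 kcal/mol between the two distorted partners at the transition state at B3LYP-D3(BJ)/def2-SVP in the gas phase. On the orbital side, the gap from the HOMO of partner B to the LUMO of partner A at B3LYP-D3(BJ)/def2-SVP, 4.6 eV, is larger than the gap from the HOMO of partner A to the LUMO of partner B at B3LYP-D3(BJ)/def2-SVP, 4.3 eV.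

The optimised saddle point has C5-C2 at 2.22 Å at the transition state, and the forecast of 2.25 Å for C5-C2 turned out 0.03 Å too long, which counts as a hit. The sulfur end of the dipole stands at S7-C3 at 2.91 Å. The forecast of 2.65 Å for S7-C3 turned out 0.26 Å too short. The finished ring has C5-C2 at 1.44 Å at the product end of the path and S7-C3 at 1.74 Å.

How far have the bonds come at the saddle point? Here the charges are IAO charges and the bond orders are of Wiberg's kind, in the IAO basis, at B3LYP-D3(BJ)/def2-SVP. The calculation assigns C5-C2 with a bond order of 0.26 at the transition state and S7-C3 with a bond order of 0.16. Beside these stand C5-N9 with a bond order of 2.14 and C2-C3 with a bond order of 2.57. Between the partners, partner A has given up 0.04 e of charge at the transition state, and partner B has taken up 0.04 e of charge at the transition state. C5-C2 has covered 21% of the way to its product bond order at the transition state, and S7-C3 has covered 14% of the way to its product bond order. The two forming bonds have made 18% of their change in bond order on average. The blind forecast that the transition state would be early holds: this is an early transition state.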